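The ring of atoms in which the bonds change can be read straight from the reaction as drawn: `N#CC[N:1]=[N+:8]=[N-:2].CC(C)(C)[CH:4]=[CH2:9]>>CC(C)(C)[C@H:4]1[N:1](CC#N)[N:8]=[N:2][CH2:9]1`. Read it the way you read any scheme before setting up a reaction, by walking along each partner and asking which atoms have new neighbours on the right of the arrow. On the left stand cyanomethyl azide and an alkene carrying a tert-butyl group. The azide brings a chain of three nitrogens, N1, N8 and N2. N1 carries the cyanomethyl group, N8 stands in the middle with the formal positive charge, and N2 is the bare end of the chain with the formal negative charge. The alkene brings two carbons: C4 has the tert-butyl group and one hydrogen, and C9 is the methylene end. At the saddle point these five reacting atoms form a ring.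

Now the right side of the arrow. Two new bonds form, N1-C4 and N2-C9. The nitrogen with the cyanomethyl group therefore ends up bonded to the carbon with the tert-butyl group, and the bare end of the chain closes onto the methylene end. C4-C9 drops to a single bond, and N1-N8 drops to a single bond. N8-N2 is drawn as a double bond on both sides of the arrow. The product is a neutral ring of five atoms, running C4, N1, N8, N2, C9 and back to C4, and the formal charges of the azide are gone. No bond of the cyano group or of the tert-butyl group changes.

No structure was relaxed in a solvent: each number there rests on single points at the gas-phase geometries and is set against the gas phase; energies are electronic, at B3LYP-D3(BJ)/def2-SVP, the barrier counted from the complex of the two partners; 0.5 kcal/mol or less counts as about the same. For this addition the calculation gives a barrier of 16.1 kcal/mol in the gas phase. In the conductor-like model acetonitrile raises the barrier by 0.8 kcal/mol and toluene raises it by 0.5 kcal/mol: the second counts as about the same as in the gas phase. In SMD acetonitrile raises the barrier by 0.4 kcal/mol and toluene lowers it by 0.1 kcal/mol: both count as about the same as in the gas phase. The two continuum models part most for toluene: SMD gives a barrier 0.6 kcal/mol lower than the conductor-like model. By charge is meant the IAO charge. The labelled atoms are the three azide nitrogens N1, N8 and N2 and the two alkene carbons C4 and C9, and at them N1-C4 and N2-C9 form, N1-N8 drops to a single bond and C4-C9 drops to a single bond. Signs aside, the labelled atoms bear 0.27 e less charge at the transition state than at the reactant end of the path. Of every 100 steps computed alike whose labelled atoms bear over 0.10 e less charge, signs aside, at the transition state, acetonitrile in the conductor-like model lowers the barrier in 31, leaves it about the same in 36 and raises it in 33: this step is one of the 33 with the higher barrier; in SMD acetonitrile leaves this step's barrier about the same.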